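A methoxy group and a trimethylsilyloxy group sit on the two alkene carbons of the six-membered ring in `CO[C:4]1=[C:6](O[Si](C)(C)C)[CH2:5][C:7](=O)[O:8][CH2:9]1>>CO[C:4]([C:6](O[Si](C)(C)C)=[CH2:5])=[CH2:9].O=[C:7]=[O:8]`. As drawn, from left to right, this step is a retro-hetero-Diels-Alder loss of carbon dioxide from a 3,6-dihydro-2-pyranone to a diene. In the reactant `CO[C:4]1=[C:6](O[Si](C)(C)C)[CH2:5][C:7](=O)[O:8][CH2:9]1`, the methoxy oxygen is attached to C4 and the silyl ether oxygen to C6, and these two carbons share the one carbon-carbon double bond of the ring. Next to C6 lies the methylene carbon C5, which links the alkene to the carbonyl carbon C7. Next to C4 lies the second methylene carbon, C9, which carries the ring oxygen O8. O8 is bonded to C7, and these two atoms with the exocyclic carbonyl oxygen make up an ester group built into the ring. C5 and C9 each bear two hydrogens and no further substituent. Two bonds break, and they are the two ring bonds that tie the ester group to the rest of the ring: C5-C7 breaks on the carbon side of that group, and C9-O8 breaks on its oxygen side. The three atoms of the ester group depart as `O=[C:7]=[O:8]`, and O8-C7 rises to a double bond, which gives C7 two double bonds to oxygen. Among the four carbons that remain, C5-C6 rises to a double bond, C4-C9 rises to a double bond, and C6-C4 drops to a single bond. The ring is gone in the diene `[CH2:9]=[C:4](OC)[C:6](=[CH2:5])O[Si](C)(C)C`, whose new features are the two methylene ends, C5 on the silyloxy-bearing C6 and C9 on the methoxy-bearing C4. Gas phase, electronic energies, barriers from the reactant at its lowest located minimum; the geometries come from B3LYP-D3(BJ)/def2-SVP. The barrier of this step: 30.8 kcal/mol at B3LYP-D3(BJ)/def2-SVP; 36.6 kcal/mol at ωB97M-V/def2-TZVP; the move, +5.8 kcal/mol. Over 476 steps of the class, computed alike, that change has a median of +5.8 kcal/mol; its middle eight tenths run from +4.9 kcal/mol to +7.3 kcal/mol: this step lies inside that span. A next step of this class computed alike: its barrier at B3LYP-D3(BJ)/def2-SVP plus the class's median, give or take 1.5 kcal/mol, is what to expect at ωB97M-V/def2-TZVP: it held in eight of ten or more of these steps. For this step the sum is 36.6 kcal/mol and the barrier at ωB97M-V/def2-TZVP 36.6 kcal/mol: 0.0 kcal/mol apart, within the allowance.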